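Question: when the nitrile sulfide `[S-][N+]#Cc1ccccc1` meets the alkyne `CC#CC`, which bonds change, how high is the barrier, where does the transition state lie, and how do the new bonds share the change along the path?

The reactant end of the path holds the two molecules as drawn, `c1ccc([C:6]#[N+:1][S-:2])cc1` and `C[C:5]#[C:8]C`. In the nitrile sulfide, C6, N1 and S2 form a chain of three atoms: a phenyl ring stands on C6, a triple bond joins C6 to N1, and nothing further is bonded to S2. The formal charges are plus on N1 and minus on S2. In the alkyne, a triple bond joins C5 to C8, and each of these two carbons carries one methyl group. At this end of the path no bond links the two molecules.

The drawn product is `C[c:5]1[c:6](-c2ccccc2)[n:1][s:2][c:8]1C`. Its five-membered ring holds three carbons, one nitrogen and one sulfur. The phenyl ring stands on C6, and the two methyl groups stand on C5 and C8.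

Comparing the two ends shows what changes. Two bonds form: C6-C5 and S2-C8. Two further bonds stay in place: C6-N1 and C5-C8 link the same atoms at both ends, drawn as triple bonds in the reactants and as ring bonds in the product. The step drawn here, read from left to right, is a 1,3-dipolar cycloaddition of a nitrile sulfide to an alkyne.

Three questions stand open. How high is the barrier on this path? Where on the path does the transition state lie? Do C6-C5 and S2-C8 change together or one after the other?

Two conventions hold for all that comes next. Barriers are counted from the complex of the two partners; unless something else is named they are given in electronic energy, in the gas phase, at B3LYP-D3(BJ)/def2-SVP. By bond order is meant the Wiberg bond order in the IAO basis, by charge the IAO charge.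

Along the path, the atoms to watch are the two pairs that must link up, C6 with C5 and S2 with C8. At 1% of the stretch of the path in which the bonds change the electronic energy at B3LYP-D3(BJ)/def2-SVP in the gas phase is 13.8 kcal/mol above the complex of the two partners, with C6-C5 at 2.64 Å (bond order 0.06), S2-C8 at 2.90 Å (0.07).

Next comes the top of the energy profile. The climb comes out as an 18.8 kcal/mol barrier in electronic energy above the complex of the two partners at B3LYP-D3(BJ)/def2-SVP in the gas phase. Beside it stands a 21.0 kcal/mol barrier in electronic energy above the complex of the two partners at ωB97M-V/def2-TZVP//B3LYP-D3(BJ)/def2-SVP in the gas phase.

And the place of that top? The transition state lies at 23% of the stretch of the path in which the bonds change. Judged by how far the bond changes have come, the transition state is early. For the profile as a whole, the path runs in one stage.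

Now the two new bonds at the saddle point. S2-C8 and C6-C5 are about equally far along at the transition state. Over the stretch as a whole, each new bond has its own mark. C6-C5 reaches half of its change at 44% of the stretch of the path in which the bonds change, and S2-C8 reaches half of its change at 48% of that stretch.

One more place on the path remains to look at: the close of the stretch in which the bonds change, again with the distances between C6 and C5 and between S2 and C8 in view. At 100% of the stretch of the path in which the bonds change the electronic energy at B3LYP-D3(BJ)/def2-SVP in the gas phase is 57.4 kcal/mol below the complex of the two partners, with C6-C5 at 1.47 Å (bond order 1.17), S2-C8 at 1.85 Å (1.10). At 100% of that stretch the path is not yet at its end: the energy there lies 9.5 kcal/mol above the minimum at the product end of the path. The step has a reaction energy of -66.9 kcal/mol in electronic energy between the minima at the two ends of the path at B3LYP-D3(BJ)/def2-SVP in the gas phase. This step's reaction energy is better taken from ωB97M-V/def2-TZVP, which on the same geometries gives -76.0 kcal/mol.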